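Student: In `CC(C)(C)[CH:4]=[C:5]=O.FC(F)(F)C=[C:3]=[O:2]>>CC(C)(C)[C@H:4]1[C:5](=O)[O:2]/[C:3]1=C/C(F)(F)F`, what changes between the labelled atoms, and how much does the barrier depend on the kind of calculation?

Tutor: Two bonds have to be made, C4-C3 and C5-O2. Two others change their order: C4-C5 drops to a single bond, and C3-O2 drops to a single bond as well. The step drawn here, read from left to right, is a [2+2] cycloaddition of two ketenes to a 4-alkylidene beta-lactone (the diketene type). Now take the two molecules one at a time. The tert-butyl ketene, `CC(C)(C)[CH:4]=[C:5]=O`, is a chain of three atoms joined by two double bonds: C4, then C5, then an oxygen. C4 carries a hydrogen and the tert-butyl group directly. The trifluoromethyl ketene, `[O:2]=[C:3]=CC(F)(F)F`, has the same kind of chain, with O2 at one end, C3 in the middle, and at the other end a carbon that carries a hydrogen and the trifluoromethyl group. That group is separated from C3 by one carbon. Now pair the atoms. C4, the substituted end of the tert-butyl ketene, joins C3, the middle carbon of the trifluoromethyl ketene. C5, the middle carbon of the tert-butyl ketene, joins O2, the oxygen end of the trifluoromethyl ketene. So the tert-butyl ketene reacts through C4-C5 and the trifluoromethyl ketene through C3-O2, and the two remaining double bonds of the chains stay in place. The product holds a new four-membered ring, whose members in turn are C4, C5, O2 and C3. In it, C4 is a stereocentre bearing the hydrogen and the tert-butyl group, C5 keeps its carbonyl oxygen and now bears O2 as well, and C3 bears a double bond outside the ring to the carbon with the trifluoromethyl group.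

Both barriers are electronic energies in the gas phase, counted from the separated molecules, on geometries from B3LYP-D3(BJ)/def2-SVP. 12.8 kcal/mol at M06-2X/def2-TZVP, 11.0 kcal/mol at ωB97M-V/def2-TZVP: this step's barrier moves by -1.8 kcal/mol between the two. Among the 266 steps of its class computed alike the median move is -0.9 kcal/mol; between -1.8 kcal/mol and -0.3 kcal/mol lie eight of ten: this step lies at the lower edge of that span. A next step of this class computed alike: its barrier at M06-2X/def2-TZVP plus the class's median, give or take 0.9 kcal/mol, is what to expect at ωB97M-V/def2-TZVP: it held in eight of ten or more of these steps. For this step too the sum came within the allowance: 11.9 kcal/mol, 0.9 kcal/mol from its barrier at ωB97M-V/def2-TZVP.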